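The bonds to keep straight are all in this drawing: `C[C:7]1=[C:6](c2c(F)c(F)c(F)c(F)c2F)[CH2:4][C:3](=O)[O:5][CH2:2]1>>C[C:7]([C:6](c1c(F)c(F)c(F)c(F)c1F)=[CH2:4])=[CH2:2].O=[C:3]=[O:5]`. C4-C3 and C2-O5 break. C4-C6 rises to a double bond, C7-C2 rises to a double bond, and O5-C3 rises to a double bond. C6-C7 drops to a single bond.

Now the reactant, `C[C:7]1=[C:6](c2c(F)c(F)c(F)c(F)c2F)[CH2:4][C:3](=O)[O:5][CH2:2]1`. Its six-membered ring runs C7, C6, C4, C3, O5, C2 and back to C7. C7 carries the methyl group, C6 carries the pentafluorophenyl ring, and C3 carries the carbonyl oxygen. In `[CH2:2]=[C:7](C)[C:6](=[CH2:4])c1c(F)c(F)c(F)c(F)c1F`, C6 is bonded to C4 as a methylene end and C7 is bonded to C2 as a methylene end, and the two double bonds are joined through C6-C7. C3 and O5 leave in `O=C=O`.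

As drawn, from left to right, this step is a retro-hetero-Diels-Alder loss of carbon dioxide from a 3,6-dihydro-2-pyranone to a diene.

The saddle point and the minima on both sides were optimised at B3LYP-D3(BJ)/def2-SVP, and every other level in these notes is a single point on those geometries. So two questions stay open. How high is the barrier at each level, and how far does each number differ from the one at the geometry's own level? And what reaction energy comes with each?

Unless something else is named, an energy here is an electronic energy at B3LYP-D3(BJ)/def2-SVP in the gas phase, and a barrier is counted from the reactant at its lowest located minimum.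

The reference for everything below is a barrier in electronic energy above the reactant at its lowest located minimum at B3LYP-D3(BJ)/def2-SVP in the gas phase that comes to 42.8 kcal/mol. The product side of the step carries a 5.1 kcal/mol reaction energy in electronic energy between the separate, relaxed molecules of the two sides at B3LYP-D3(BJ)/def2-SVP in the gas phase.

Keep the functional of the geometry and change only the basis set. That single point gives a barrier in electronic energy above the reactant at its lowest located minimum at B3LYP-D3(BJ)/6-31G(d)//B3LYP-D3(BJ)/def2-SVP in the gas phase that comes to 41.4 kcal/mol. On the product side it gives a 6.1 kcal/mol reaction energy in electronic energy between the separate, relaxed molecules of the two sides at B3LYP-D3(BJ)/6-31G(d)//B3LYP-D3(BJ)/def2-SVP in the gas phase. Set against B3LYP-D3(BJ)/def2-SVP, B3LYP-D3(BJ)/6-31G(d)//B3LYP-D3(BJ)/def2-SVP lowers the barrier, counted from the reactant at its lowest located minimum, by 1.4 kcal/mol, both in electronic energy in the gas phase.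

Next comes another functional, taken on two basis sets, and the opening case is ωB97X-D/def2-SVP, which keeps the basis set of the geometry. Here the calculation arrives at a barrier in electronic energy above the reactant at its lowest located minimum at ωB97X-D/def2-SVP//B3LYP-D3(BJ)/def2-SVP in the gas phase that comes to 51.3 kcal/mol. The products at this point come with an 8.6 kcal/mol reaction energy in electronic energy between the separate, relaxed molecules of the two sides at ωB97X-D/def2-SVP//B3LYP-D3(BJ)/def2-SVP in the gas phase. Set against B3LYP-D3(BJ)/def2-SVP, ωB97X-D/def2-SVP//B3LYP-D3(BJ)/def2-SVP raises the barrier, counted from the reactant at its lowest located minimum, by 8.4 kcal/mol, both in electronic energy in the gas phase.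

Same functional, other basis set. This single point yields a barrier in electronic energy above the reactant at its lowest located minimum at ωB97X-D/6-311+G(d,p)//B3LYP-D3(BJ)/def2-SVP in the gas phase that comes to 47.8 kcal/mol. For the two products there is a 2.5 kcal/mol reaction energy in electronic energy between the separate, relaxed molecules of the two sides at ωB97X-D/6-311+G(d,p)//B3LYP-D3(BJ)/def2-SVP in the gas phase. Set against B3LYP-D3(BJ)/def2-SVP, ωB97X-D/6-311+G(d,p)//B3LYP-D3(BJ)/def2-SVP raises the barrier, counted from the reactant at its lowest located minimum, by 4.9 kcal/mol, both in electronic energy in the gas phase.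

Two further functionals remain, and they share one basis set, so I note them side by side. The computed climb from the ring is a barrier in electronic energy above the reactant at its lowest located minimum at ωB97M-V/def2-TZVP//B3LYP-D3(BJ)/def2-SVP in the gas phase that comes to 49.3 kcal/mol. The step's end shows a 3.4 kcal/mol reaction energy in electronic energy between the separate, relaxed molecules of the two sides at ωB97M-V/def2-TZVP//B3LYP-D3(BJ)/def2-SVP in the gas phase. Set against B3LYP-D3(BJ)/def2-SVP, ωB97M-V/def2-TZVP//B3LYP-D3(BJ)/def2-SVP raises the barrier, counted from the reactant at its lowest located minimum, by 6.5 kcal/mol, both in electronic energy in the gas phase.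

The last entry in my notes is a barrier in electronic energy above the reactant at its lowest located minimum at M06-2X/def2-TZVP//B3LYP-D3(BJ)/def2-SVP in the gas phase that comes to 50.8 kcal/mol. It comes paired with a 3.4 kcal/mol reaction energy in electronic energy between the separate, relaxed molecules of the two sides at M06-2X/def2-TZVP//B3LYP-D3(BJ)/def2-SVP in the gas phase. Set against B3LYP-D3(BJ)/def2-SVP, M06-2X/def2-TZVP//B3LYP-D3(BJ)/def2-SVP raises the barrier, counted from the reactant at its lowest located minimum, by 8.0 kcal/mol, both in electronic energy in the gas phase.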